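Start with what is drawn: `CC(C)[C:2]([C:1]1=[C:9]([CH3:8])CCCC1)=[O:3]>>CC(C)/[C:2](=[C:1]1\CCCC[C:9]1=[CH2:8])[OH:3]`. C2 carries the carbonyl oxygen O3 and an isopropyl group. Its neighbour C1 is double-bonded to C9, and C9 carries the methyl carbon C8. The ring as drawn has six members. Read across the arrow, the H8-C8 bond breaks and the H8-O3 bond forms. C8-C9 and C1-C2 each rise to a double bond, while C9-C1 and C2-O3 each drop to a single bond.

The step drawn here, read from left to right, is a [1,5] sigmatropic shift of hydrogen from a methyl group, cis to the carbonyl group, to the oxygen of an enone or enal, giving a dienol.

What should such a shift cost? The forecaster reasoned that the isopropyl group on C2 would neither help nor hinder the transfer. It thought the ring would hold the methyl group near the oxygen at no large conformational penalty. The forecaster mistook the methyl group, which is allylic, for an unactivated one, and argued that a strong H8-C8 bond would have to stretch with H8-O3 only partly formed. It concluded that this cost should outweigh any help from the ring.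

And the end point? The forecaster expected an uphill reaction. It reasoned that a carbonyl group should be worth more than an enol. It judged that the ring double bond would give way to a less substituted exocyclic methylene at C8. The gain of a conjugated dienol was thought to offset only part of that loss.

What must be fixed before any figure means anything? Energies are given in electronic energy at ωB97M-V/def2-TZVP//B3LYP-D3(BJ)/def2-SVP in the gas phase and a barrier is counted from the reactant at its lowest located minimum, unless something else is named.

How high, then, is the saddle point? The calculation gives a 33.6 kcal/mol barrier in electronic energy above the reactant at its lowest located minimum at ωB97M-V/def2-TZVP//B3LYP-D3(BJ)/def2-SVP in the gas phase. The blind forecast of 37.0 kcal/mol for the barrier in electronic energy above the reactant at its lowest located minimum at ωB97M-V/def2-TZVP//B3LYP-D3(BJ)/def2-SVP in the gas phase turned out 3.4 kcal/mol too high.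

But which energy is meant by the barrier? Next comes a 31.0 kcal/mol barrier in electronic energy with zero-point energy above the reactant at its lowest located minimum at ωB97M-V/def2-TZVP//B3LYP-D3(BJ)/def2-SVP in the gas phase. Enthalpy brings a 30.3 kcal/mol barrier in enthalpy above the reactant at its lowest located minimum at ωB97M-V/def2-TZVP//B3LYP-D3(BJ)/def2-SVP in the gas phase. The thermal corrections then yield a 31.9 kcal/mol barrier in free energy (harmonic, 1 atm) above the reactant at its lowest located minimum at ωB97M-V/def2-TZVP//B3LYP-D3(BJ)/def2-SVP in the gas phase. What of the soft vibrations? Their separate treatment yields a 31.7 kcal/mol barrier in free energy (low modes after Grimme, 1 atm) above the reactant at its lowest located minimum at ωB97M-V/def2-TZVP//B3LYP-D3(BJ)/def2-SVP in the gas phase. A standard state is the reference concentration or pressure at which every species is taken to stand when a free energy is quoted for a dissolved system. The molar reference gives a 31.9 kcal/mol barrier in free energy (harmonic, 1 M) above the reactant at its lowest located minimum at ωB97M-V/def2-TZVP//B3LYP-D3(BJ)/def2-SVP in the gas phase and a 31.7 kcal/mol barrier in free energy (low modes after Grimme, 1 M) above the reactant at its lowest located minimum at ωB97M-V/def2-TZVP//B3LYP-D3(BJ)/def2-SVP in the gas phase.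

What happens if the geometries stay and only the method changes? On the geometries optimised at B3LYP-D3(BJ)/def2-SVP, the saddle point's and those of the minima on both sides, the barrier in electronic energy above the reactant at its lowest located minimum in the gas phase comes to 29.8 kcal/mol at B3LYP-D3(BJ)/def2-SVP, 35.8 kcal/mol at M06-2X/6-31G(d), 33.5 kcal/mol at M06-2X/def2-TZVP, 28.4 kcal/mol at PBE0-D3(BJ)/def2-SVP and 33.6 kcal/mol at ωB97M-V/def2-TZVP. Each of these can be held against the level of the geometry. Set against B3LYP-D3(BJ)/def2-SVP, M06-2X/6-31G(d)//B3LYP-D3(BJ)/def2-SVP raises the barrier, counted from the reactant at its lowest located minimum, by 6.0 kcal/mol; both barriers are in electronic energy in the gas phase. Next, set against B3LYP-D3(BJ)/def2-SVP, M06-2X/def2-TZVP//B3LYP-D3(BJ)/def2-SVP raises the barrier, counted from the reactant at its lowest located minimum, by 3.7 kcal/mol; both barriers are in electronic energy in the gas phase. Last, set against B3LYP-D3(BJ)/def2-SVP, PBE0-D3(BJ)/def2-SVP//B3LYP-D3(BJ)/def2-SVP lowers the barrier, counted from the reactant at its lowest located minimum, by 1.4 kcal/mol; both barriers are in electronic energy in the gas phase.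

What does a surrounding continuum do? At B3LYP-D3(BJ)/def2-SVP, in electronic energy, a conductor-like polarizable continuum model of acetonitrile in place of the gas phase raises the barrier, counted from the reactant at its lowest located minimum, by 1.2 kcal/mol. With the other model, at B3LYP-D3(BJ)/def2-SVP, in electronic energy, the SMD (solvation model based on density) continuum model of acetonitrile in place of the gas phase raises the barrier, counted from the reactant at its lowest located minimum, by 1.1 kcal/mol. For the second solvent, at B3LYP-D3(BJ)/def2-SVP, in electronic energy, a conductor-like polarizable continuum model of toluene in place of the gas phase moves the barrier, counted from the reactant at its lowest located minimum, by 0.7 kcal/mol: the two values count as about the same. Its other model behaves alike: at B3LYP-D3(BJ)/def2-SVP, in electronic energy, the SMD (solvation model based on density) continuum model of toluene in place of the gas phase moves the barrier, counted from the reactant at its lowest located minimum, by 0.7 kcal/mol: the two values count as about the same.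

Where does the step lead? The path shows a 10.8 kcal/mol reaction energy in electronic energy between the minima at the two ends of the path at ωB97M-V/def2-TZVP//B3LYP-D3(BJ)/def2-SVP in the gas phase. The calculation also has an 11.0 kcal/mol reaction energy in electronic energy between the minima at the two ends of the path at B3LYP-D3(BJ)/def2-SVP in the gas phase. The comparison further yields an 11.1 kcal/mol reaction energy in electronic energy between the reactant and the product, each at its lowest located minimum at ωB97M-V/def2-TZVP//B3LYP-D3(BJ)/def2-SVP in the gas phase. The blind forecast of 13.0 kcal/mol for the reaction energy in electronic energy between the reactant and the product, each at its lowest located minimum at ωB97M-V/def2-TZVP//B3LYP-D3(BJ)/def2-SVP in the gas phase turned out 1.9 kcal/mol too high, which counts as a hit.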